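Start with the bonds in `CN(C)C(=O)N1CC[C:6](=[O+:2][O-:1])[CH2:8]C1>>CN(C)C(=O)N1CC[C:6]([O:2][OH:1])=[CH:8]C1`: H8-O1 has to form and H8-C8 has to break. What are you looking at on the left? A six-membered ring, whose nitrogen carries a carbonyl group with a dimethylamino group on it. At the opposite corner of the ring stands C6, doubly bonded to O2, and O2 is bonded in turn to the end oxygen O1. O2 has the positive formal charge and O1 the negative one. H8 sits on C8, the ring carbon right beside C6. And on the right? O1 now holds the former H8, C8-C6 rises to a double bond and C6-O2 drops to a single bond. The step drawn here, read from left to right, is a 1,4-shift of a hydrogen from the syn alkyl group of a carbonyl oxide to its end oxygen.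

The saddle point and the minima on both sides were optimised at B3LYP-D3(BJ)/def2-SVP, and every other level you meet today is a single point on those geometries. So what do you want to know? How high is the barrier at each level, and how far apart do those numbers lie?

Let me fix the convention for you: what follows is electronic energy at B3LYP-D3(BJ)/def2-SVP in the gas phase, with each barrier counted from the reactant at its lowest located minimum, wherever nothing else is named. At the geometry's own level, the step costs a barrier of 15.4 kcal/mol above the reactant at its lowest located minimum, in electronic energy at B3LYP-D3(BJ)/def2-SVP in the gas phase. What does the first single point give? It returns a barrier of 17.1 kcal/mol above the reactant at its lowest located minimum, in electronic energy at M06-2X/6-31G(d)//B3LYP-D3(BJ)/def2-SVP in the gas phase. Change the basis set alone, and you read a barrier of 16.1 kcal/mol above the reactant at its lowest located minimum, in electronic energy at M06-2X/def2-TZVP//B3LYP-D3(BJ)/def2-SVP in the gas phase. Keep that basis set and change the functional, and there stands a barrier of 17.0 kcal/mol above the reactant at its lowest located minimum, in electronic energy at ωB97X-D/def2-TZVP//B3LYP-D3(BJ)/def2-SVP in the gas phase.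

Where does the step end up? Take the levels in the same order. The geometry's own level has a reaction energy of -18.1 kcal/mol between the reactant and the product, each at its lowest located minimum, in electronic energy at B3LYP-D3(BJ)/def2-SVP in the gas phase. The first single point brings a reaction energy of -20.0 kcal/mol between the reactant and the product, each at its lowest located minimum, in electronic energy at M06-2X/6-31G(d)//B3LYP-D3(BJ)/def2-SVP in the gas phase. With the basis set changed, you find a reaction energy of -22.4 kcal/mol between the reactant and the product, each at its lowest located minimum, in electronic energy at M06-2X/def2-TZVP//B3LYP-D3(BJ)/def2-SVP in the gas phase. The remaining level closes the series with a reaction energy of -18.1 kcal/mol between the reactant and the product, each at its lowest located minimum, in electronic energy at ωB97X-D/def2-TZVP//B3LYP-D3(BJ)/def2-SVP in the gas phase.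

Now set each barrier against the geometry's own level, and how do they stand? Begin with the first single point: with B3LYP-D3(BJ)/def2-SVP as the reference, M06-2X/6-31G(d)//B3LYP-D3(BJ)/def2-SVP gives a barrier, counted from the reactant at its lowest located minimum, that is 1.7 kcal/mol higher, in electronic energy in the gas phase. Change the basis set, and you have this: with B3LYP-D3(BJ)/def2-SVP as the reference, M06-2X/def2-TZVP//B3LYP-D3(BJ)/def2-SVP moves the barrier, counted from the reactant at its lowest located minimum, by no more than 0.7 kcal/mol, in electronic energy in the gas phase: the two values count as about the same. For the remaining level, with B3LYP-D3(BJ)/def2-SVP as the reference, ωB97X-D/def2-TZVP//B3LYP-D3(BJ)/def2-SVP gives a barrier, counted from the reactant at its lowest located minimum, that is 1.6 kcal/mol higher, in electronic energy in the gas phase.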